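The bonds to be made and broken are read off the reaction as drawn, `O=[N+]([O-])c1cccc([C@H:1]2[CH:9]=[CH:11][CH2:3][CH:4]=[CH:7]2)c1>>O=[N+]([O-])c1cccc(-[c:1]2[cH:9][cH:11][cH:3][cH:4][cH:7]2)c1.[H][H]`: H1-H3 forms, H1-C1 breaks and C3-H3 breaks. As drawn, from left to right, this step is a loss of dihydrogen from a cyclohexa-1,4-diene to an arene. The reactant contains a six-membered carbon ring, made up of C1, C9, C11, C3, C4 and C7, with double bonds at C9-C11 and C4-C7. C1 and C3 stand opposite each other in this ring, with C9 and C11 between them on one side and C7 and C4 on the other. C1 carries H1 and a phenyl ring, and its ring neighbours are C9 and C7. That phenyl ring bears a nitro group at the meta position relative to C1; the nitro nitrogen is drawn with a formal positive charge and one of its oxygens with a formal negative charge. C3 is a methylene carbon bearing H3 and a second, unnamed hydrogen, and its ring neighbours are C11 and C4. Each of C9, C11, C4 and C7 carries one hydrogen. The product side holds two molecules. One is dihydrogen, `[H][H]`. The other is `O=[N+]([O-])c1cccc(-[c:1]2[cH:9][cH:11][cH:3][cH:4][cH:7]2)c1`, in which the ring of C1 is an arene ring joined to the nitro-bearing ring. On the product side, C1 has no hydrogen and C3 has one. C1-C9, C1-C7, C11-C3 and C3-C4, drawn single in the reactant, gain double-bond character as bonds of the new arene ring. C9-C11 and C4-C7, drawn double in the reactant, are bonds of that arene ring on the product side. A reaction energy is the difference between the separate, relaxed molecules of the two sides; electronic energies in the gas phase are used throughout; the geometries come from B3LYP-D3(BJ)/def2-SVP and stay the same at both levels. This step's reaction energy is -4.9 kcal/mol at B3LYP-D3(BJ)/def2-SVP and -6.7 kcal/mol at B3LYP-D3(BJ)/def2-TZVP; the shift is -1.8 kcal/mol. Over 117 counted steps of this class, the same change of level shifts the reaction energy by -1.9 kcal/mol in the median, by -2.1 kcal/mol to -1.6 kcal/mol in eight of ten; this step, one of those counted, lies inside that span. For a further step in this class, take 1.9 kcal/mol off the value at B3LYP-D3(BJ)/def2-SVP, and the result estimates its reaction energy at B3LYP-D3(BJ)/def2-TZVP, usually to within 0.3 kcal/mol (how far the span above reaches from its median); it is the shift's spread that the margin measures: how near either level comes to the true value is another matter. This step by the rule: -4.9 kcal/mol less 1.9 kcal/mol comes to -6.8 kcal/mol; the value computed at B3LYP-D3(BJ)/def2-TZVP is -6.7 kcal/mol, 0.1 kcal/mol away, inside the margin.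

How often such an estimate holds was counted on some computed cases of the class; for further cases it may hold less often.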